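Consider `C[N:7]=[CH2:2].C=[CH:8][NH:13]N>>C=[CH:8][N:7](C)[CH2:2][NH:13]N`, the first reaction, beside `[H]/[N:4]=[CH:10]/[CH:11]=[N:12]\C.[H]/N=[CH:14]\C>>[H]/N=[C:14](\C)[N:12](C)/[CH:11]=[CH:10]\[NH2:4]`, the second reaction. How do the barriers of the first reaction, in which an imine with a methyl group on nitrogen joins a vinyl hydrazine while the vinyl group changes nitrogen, and of the second reaction, in which a diimine joins ethanimine while a hydrogen moves from carbon to nitrogen, stand to each other in electronic energy, and how do they stand in free energy?

The first reaction begins with two open-chain molecules. `C[N:7]=[CH2:2]` is the imine: the nitrogen N7 carries a methyl group and a double bond to C2, and C2 is a methylene end with two hydrogens. `C=[CH:8][NH:13]N` is the vinyl hydrazine: N13 carries one hydrogen, an amino group and the vinyl group. The inner carbon of that vinyl group is C8, which bears one hydrogen and a double bond to a terminal methylene carbon. The product, `C=[CH:8][N:7](C)[CH2:2][NH:13]N`, holds all seven heavy atoms in one open chain with a methyl branch at N7. That nitrogen now carries three carbons: its methyl group, C2 and C8.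

Reading the labels across the arrow gives the changes. C2-N13 forms, which ties the methylene end of the imine to the hydrazine nitrogen. N7-C8 forms, and the vinyl group then hangs on the imine nitrogen. N13-C8 breaks, which takes the vinyl group off the hydrazine. C2-N7 drops to a single bond. The double bond of the vinyl group stands on both sides of the arrow, and so does the nitrogen-nitrogen bond of the hydrazine. Every hydrogen here stays on the atom that carries it at the start. Read as a whole, the two atoms of the imine enter between N13 and C8. Four atoms, C2, N7, C8 and N13, carry all the changes, and at the transition state these reacting atoms form a ring of four atoms. What the product has that the two reactants lack is a single methylene carbon bridging two nitrogens, and a nitrogen with three bonds to carbon.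

The second reaction also begins with two open-chain molecules. `[H]/[N:4]=[CH:10]/[CH:11]=[N:12]\C` is the diimine: N4 carries a hydrogen and a double bond to C10, C10 is bonded to C11, and C11 has a double bond to N12, which carries a methyl group. C10 and C11 bear one hydrogen each. `[H]/N=[CH:14]\C` is ethanimine: C14 carries a methyl group, the hydrogen H14 and a double bond to an unlabelled nitrogen with its own hydrogen. The product, `[H]/N=[C:14](\C)[N:12](C)/[CH:11]=[CH:10]\[NH2:4]`, is again one open chain, now with eight heavy atoms. N12 carries three carbons: its methyl group, C11 and C14. C14 keeps its methyl group and its double bond to nitrogen, and it has exchanged H14 for N12. At the other end of the chain, N4 carries two hydrogens, the former H14 among them, and a single bond to C10.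

N12-C14 forms and joins the two molecules. N4-H14 forms at the opposite end of the diimine. C14-H14 breaks, which takes the hydrogen off the ethanimine carbon. N12-C11 drops to a single bond. N4-C10 drops to a single bond as well. C11-C10 rises to a double bond, so the two imine double bonds of the diimine give way to one carbon-carbon double bond between them. Six atoms, N4, C10, C11, N12, C14 and H14, carry the changes, and at the transition state these reacting atoms form a ring of six atoms. What the product has that the reactants lack is that carbon-carbon double bond, an amino group on C10 and a link from N12 to C14.

Set side by side, the drawings have a common outline. In each, two bonds form and one breaks. Two drawn double bonds become one in the first reaction, and three become two in the second. Each holds an imine nitrogen with a methyl group, and that nitrogen ends with three bonds to carbon. No molecule in either drawing holds a ring or a formal charge. The two part in what moves. In the first reaction a vinyl group passes from one nitrogen to another, and the reacting ring holds four heavy atoms. In the second reaction one hydrogen passes from carbon to nitrogen, and the reacting ring holds five heavy atoms and that hydrogen. The partners differ too: a hydrazine stands in the first reaction, and two imine groups on neighbouring carbons stand in the second.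

Of the contrasts that the drawings offer, the one taken up here concerns hydrogen: in the second reaction a hydrogen is among the atoms whose bonds form or break, in the first reaction none is; both start from two molecules and end as one; the two are paired because their electronic barriers lie within 5.0 kcal/mol, their heavy atoms within three, they share no molecule and are not of one class.

Each barrier is counted from the separated molecules; all stand at ωB97M-V/def2-TZVP on geometries from B3LYP-D3(BJ)/def2-SVP in the gas phase. A frequency calculation at B3LYP-D3(BJ)/def2-SVP gives the zero-point and thermal terms; the temperature is 298.15 K.

The barrier of the first reaction, kind by kind, in kcal/mol: 51.1 (electronic energy), 52.7 (with zero-point energy), 51.7 (enthalpy), 65.1 (free energy, harmonic, 1 atm), 63.3 (free energy, low modes after Grimme, 1 M). The second reaction's barrier in kcal/mol: electronic energy 51.3; with zero-point energy 49.6; enthalpy 48.8; free energy (harmonic, 1 atm) 62.3; free energy (low modes after Grimme, 1 M) 60.5.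

Each arrow in the two drawings has two separate molecules on its left and one molecule on its right. Moving the standard state from 1 atm to 1 M lowers both free-energy barriers by 1.9 kcal/mol at 298.15 K (RT ln 24.46): in each reaction two molecules become one saddle point. Apart from the standard state, the last step moves the first reaction's barrier by about +0.2 and the second's by about +0.1 kcal/mol: the low modes' treatment after Grimme.

In electronic energy the two barriers lie within 1.0 kcal/mol of each other; in free energy (low modes after Grimme, 1 M) the first reaction's is the higher by 2.8 kcal/mol. Zero-point energy changes the first reaction's barrier less the second's by +3.3, the step to enthalpy by -0.2, the step to free energy by -0.1 and the last step by 0.0 kcal/mol: +3.0 kcal/mol in all, from -0.2 kcal/mol in electronic energy to +2.8 kcal/mol in free energy (low modes after Grimme, 1 M); a plus raises the first reaction's barrier against the second's. No other step moves the gap as far as zero-point energy does; in 57 of every 100 pairs of this kind (a hydrogen at the changing bonds in one reaction alone; both from two molecules to one) drawn as this one is, computed alike, in which one step leads at all, the same step leads. With zero-point energy the second reaction's barrier changes by -1.7 and the first reaction's by +1.6 kcal/mol: the lower step, by 3.3 kcal/mol, is the second reaction's.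

The bond C14-H14 sits in the partner of the second reaction that carries one imine group, on the carbon that also bears the methyl group. In the calculation, above 2,500 cm-1 the first reaction has eleven modes in the two separate molecules and eleven at the saddle point, the second eleven and ten; in both the first count equals the number of bonds to hydrogen atoms; the second reaction has one such mode fewer at its saddle point and one bond to hydrogen that breaks, C14-H14; the first reaction has none fewer and none that breaks. Taking the bonds to hydrogen in both drawings apart from everything else, the modes above 2,500 cm-1 move the first reaction's barrier by -0.7 and the second's by -4.2 kcal/mol: the second reaction's part is the lower by 3.5 kcal/mol; all other modes together move the first's by +2.3 and the second's by +2.5 kcal/mol. For the present pair, a vinyl transfer beside a hydrogen transfer, as in 67 of 100 pairs of this kind, the reaction with a hydrogen among the atoms whose bonds form or break has the lower zero-point step; this share is counted over all pairs of the kind, and asks only which zero-point step is the lower. Stretches of bonds to hydrogen make up the modes above 2,500 cm-1; the second reaction's saddle point has one such stretch fewer than the two separate molecules, that of the bond to hydrogen that breaks, and that stretch's zero-point energy comes off the barrier; all other modes together take back 0.2 kcal/mol of the 3.5 kcal/mol that the modes above 2,500 cm-1 put between the two zero-point steps.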